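Question: how high is the barrier of the step that joins `[O-:4][N+:6]#[C:9]Cl` and `CC[C:2]#[C:3]C(=O)OC` to give `CCc1c(Cl)noc1C(=O)OC`, at each of four levels of theory?

Answer: the bonds change in a ring of five reacting atoms at the saddle point, running C9, N6, O4, C3 and C2 and closing back on C9. As drawn, from left to right, this step is a 1,3-dipolar cycloaddition of a nitrile oxide to an alkyne. In `[O-:4][N+:6]#[C:9]Cl`, C9 carries the chlorine and is triple-bonded to N6, and N6 carries O4; N6 has a formal positive charge and O4 a formal negative one. In `CC[C:2]#[C:3]C(=O)OC`, C2 and C3 are the two carbons of the triple bond, with an ethyl group on C2 and the methyl ester group on C3. Two new bonds are needed: C9-C2 and O4-C3. In the drawn product, the chlorine stays on C9, the ethyl group on C2 and the ester group on C3, while N6 and O4 remain bonded to each other.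

The saddle point and the minima on both sides were optimised at B3LYP-D3(BJ)/def2-SVP, and each of the other levels is a single point on those geometries. This leaves several open questions. How high is the barrier at the level of the geometries? What do the other levels give for this saddle point? What are the reaction energies? In which direction, and by how much, does each barrier differ from the one at the geometry's own level?

Energies are given in electronic energy at B3LYP-D3(BJ)/def2-SVP in the gas phase, unless something else is named, and a barrier is counted from the separated molecules. For the level of the geometries, the calculation finds a 6.1 kcal/mol barrier in electronic energy above the separated molecules at B3LYP-D3(BJ)/def2-SVP in the gas phase. The first single point yields a 10.7 kcal/mol barrier in electronic energy above the separated molecules at B3LYP/6-31G(d)//B3LYP-D3(BJ)/def2-SVP in the gas phase. The second single point yields a 6.9 kcal/mol barrier in electronic energy above the separated molecules at PBE0-D3(BJ)/def2-SVP//B3LYP-D3(BJ)/def2-SVP in the gas phase. The third single point yields a 13.5 kcal/mol barrier in electronic energy above the separated molecules at ωB97X-D/def2-TZVP//B3LYP-D3(BJ)/def2-SVP in the gas phase.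

Now the reaction energies, in the same order of levels. The optimised minima have a -92.4 kcal/mol reaction energy in electronic energy between the separate, relaxed molecules of the two sides at B3LYP-D3(BJ)/def2-SVP in the gas phase. The first single point yields a -89.9 kcal/mol reaction energy in electronic energy between the separate, relaxed molecules of the two sides at B3LYP/6-31G(d)//B3LYP-D3(BJ)/def2-SVP in the gas phase. The second gives a -99.8 kcal/mol reaction energy in electronic energy between the separate, relaxed molecules of the two sides at PBE0-D3(BJ)/def2-SVP//B3LYP-D3(BJ)/def2-SVP in the gas phase. The third gives a -91.7 kcal/mol reaction energy in electronic energy between the separate, relaxed molecules of the two sides at ωB97X-D/def2-TZVP//B3LYP-D3(BJ)/def2-SVP in the gas phase.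

That leaves the barrier at each single point set against the barrier at the level of the geometries. Taking the first of them, in electronic energy in the gas phase, the change from B3LYP-D3(BJ)/def2-SVP to B3LYP/6-31G(d)//B3LYP-D3(BJ)/def2-SVP raises the barrier, counted from the separated molecules, by 4.6 kcal/mol. For the second, in electronic energy in the gas phase, the change from B3LYP-D3(BJ)/def2-SVP to PBE0-D3(BJ)/def2-SVP//B3LYP-D3(BJ)/def2-SVP moves the barrier, counted from the separated molecules, by 0.8 kcal/mol, which counts as about the same. For the third, in electronic energy in the gas phase, the change from B3LYP-D3(BJ)/def2-SVP to ωB97X-D/def2-TZVP//B3LYP-D3(BJ)/def2-SVP raises the barrier, counted from the separated molecules, by 7.5 kcal/mol.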